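`COC(=O)[C:5](C)=[N+:6]=[N-:3].COC(OC)[C:9]#[CH:2]`

Two bonds have to be made, C5-C9 and N3-C2, in the reaction drawn as `COC(=O)[C:5](C)=[N+:6]=[N-:3].COC(OC)[C:9]#[CH:2]>>COC(=O)[C@:5]1(C)[N:6]=[N:3][CH:2]=[C:9]1C(OC)OC`. The step drawn here, read from left to right, is a 1,3-dipolar cycloaddition of a diazo compound to an alkyne. In the drawn structures C5-N6 drops to a single bond, and C9-C2, triple on the left, stands double on the right. N6-N3 is drawn double on both sides. C5, the carbon of the diazo group, carries the ester group and a methyl group, and it joins C9, which carries the carbon with two methoxy groups. N3, the terminal nitrogen, joins C2, the alkyne carbon that bears the hydrogen. The product is a ring of five atoms: C5, N6, N3, C2 and C9.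

The saddle point and the minima on both sides were optimised at B3LYP-D3(BJ)/def2-SVP. At the saddle point the reacting atoms form a ring of five atoms, and the carbonyl group on C5 is s-trans, its oxygen on the side of its bond to C5 away from the double bond C5-N6. Every other level is a single point on these geometries. How high does the saddle point lie above the separated molecules? What does each of the other levels give for this same saddle point, and how far does each number stand from the one at the level of the optimisation?

Unless the sentence names something else, read every energy as electronic energy at B3LYP-D3(BJ)/def2-SVP in the gas phase and every barrier as measured from the separated molecules. The step has a barrier that comes to 9.5 kcal/mol above the separated molecules, in electronic energy at B3LYP-D3(BJ)/def2-SVP in the gas phase.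

Three other levels remain. The opening single point yields a barrier that comes to 19.2 kcal/mol above the separated molecules, in electronic energy at B3LYP/6-31G(d)//B3LYP-D3(BJ)/def2-SVP in the gas phase. The next level in the series yields a barrier that comes to 8.8 kcal/mol above the separated molecules, in electronic energy at B3LYP-D3(BJ)/6-31G(d)//B3LYP-D3(BJ)/def2-SVP in the gas phase. The third arrives at a barrier that comes to 14.5 kcal/mol above the separated molecules, in electronic energy at B3LYP-D3(BJ)/def2-TZVP//B3LYP-D3(BJ)/def2-SVP in the gas phase.

Now the reaction energies. Across the whole step, from the two starting molecules to the ring, the calculation has a reaction energy of -51.9 kcal/mol between the separate, relaxed molecules of the two sides, in electronic energy at B3LYP-D3(BJ)/def2-SVP in the gas phase. The opening single point yields a reaction energy of -44.3 kcal/mol between the separate, relaxed molecules of the two sides, in electronic energy at B3LYP/6-31G(d)//B3LYP-D3(BJ)/def2-SVP in the gas phase. The next level yields a reaction energy of -54.6 kcal/mol between the separate, relaxed molecules of the two sides, in electronic energy at B3LYP-D3(BJ)/6-31G(d)//B3LYP-D3(BJ)/def2-SVP in the gas phase. The third arrives at a reaction energy of -44.0 kcal/mol between the separate, relaxed molecules of the two sides, in electronic energy at B3LYP-D3(BJ)/def2-TZVP//B3LYP-D3(BJ)/def2-SVP in the gas phase.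

The barriers can now be set against the one at the level of the optimisation, in the same order of levels. With B3LYP-D3(BJ)/def2-SVP as the reference, B3LYP/6-31G(d)//B3LYP-D3(BJ)/def2-SVP gives a barrier, counted from the separated molecules, that is 9.7 kcal/mol higher, in electronic energy in the gas phase. For the next level, with B3LYP-D3(BJ)/def2-SVP as the reference, B3LYP-D3(BJ)/6-31G(d)//B3LYP-D3(BJ)/def2-SVP moves the barrier, counted from the separated molecules, by no more than 0.7 kcal/mol, in electronic energy in the gas phase: the two values count as about the same. Finally, with B3LYP-D3(BJ)/def2-SVP as the reference, B3LYP-D3(BJ)/def2-TZVP//B3LYP-D3(BJ)/def2-SVP gives a barrier, counted from the separated molecules, that is 5.0 kcal/mol higher, in electronic energy in the gas phase. Outside that comparison, ωB97M-V/def2-TZVP, which benchmarks usually find more accurate, gives this step a barrier of 14.7 kcal/mol and a reaction energy of -53.7 kcal/mol on the same geometries.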